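`[N-:8]=[N+:9]=[O:7].C[C:6](C1CCC1)=[CH2:2]>>C[C@:6]1(C2CCC2)[N:8]=[N:9][O:7][CH2:2]1`

`[N-:8]=[N+:9]=[O:7].CC(C)(C)OC(=O)[C:6](C)=[CH2:2]>>CC(C)(C)OC(=O)[C@@:6]1(C)[N:8]=[N:9][O:7][CH2:2]1`

Read from left to right, both reactions drawn here are of one class: each is a 1,3-dipolar cycloaddition of nitrous oxide to an alkene.

The one change sits on C6: in the cyclobutyl member that atom carries a cyclobutyl group, a ring of four carbons joined to C6 through one ring carbon, and in the tert-butoxycarbonyl member it carries a tert-butoxycarbonyl group, an ester group joined to C6 through its carbonyl carbon, with a tert-butyl group on the second oxygen. The rest of the drawing is shared. Nitrous oxide is a chain of three atoms with N9 in the middle, N8 at one end and O7 at the other, drawn with a negative charge on N8 and a positive charge on N9. Each alkene has a terminal methylene carbon, C2, double-bonded to C6, and C6 also bears a methyl group. Two bonds form: O7-C2 and N8-C6. C2-C6 drops to a single bond, and O7-N9 drops to a single bond. The varied group therefore stands directly on a reacting atom, C6, one end of the new N8-C6 bond. Each product is an uncharged ring of five atoms, C2, C6, N8, N9 and O7, with a double bond between N8 and N9, and with the methyl group and the varied group both on C6.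

No structure is optimised anew for either level: the geometries are those of B3LYP-D3(BJ)/def2-SVP; two barriers that lie 1.0 kcal/mol or less apart count as too close to call; the two barriers have one kind of zero: the separated molecules; the numbers compared are electronic energies in the gas phase.

At B3LYP-D3(BJ)/def2-SVP one finds a barrier of 24.3 kcal/mol for the cyclobutyl member and of 23.4 kcal/mol for the tert-butoxycarbonyl member; at 0.9 kcal/mol apart the two are too close to call.

At ωB97M-V/def2-TZVP the calculation gives 29.8 kcal/mol for the cyclobutyl member and 28.1 kcal/mol for the tert-butoxycarbonyl member, a gap of 1.7 kcal/mol with the tert-butoxycarbonyl member as the lower.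

The change from B3LYP-D3(BJ)/def2-SVP to ωB97M-V/def2-TZVP moves the cyclobutyl member's barrier by +5.5 kcal/mol and the tert-butoxycarbonyl member's by +4.7 kcal/mol; with its sign, as the tert-butoxycarbonyl member's barrier less the cyclobutyl member's, the gap reads -0.9 kcal/mol and then -1.7 kcal/mol: a move of 0.8 kcal/mol.

Taking the counted pairs of the class together, 107 pairs of 124 reactions, the median size of a barrier's move is 5.3 kcal/mol, that of a gap's move 0.4 kcal/mol; 1.1 kcal/mol or less holds for eight of ten gaps; of the 56 pairs whose gap is called at B3LYP-D3(BJ)/def2-SVP, the order is kept at ωB97M-V/def2-TZVP by 44, turned round by none and too close to call for 12; this pair is among those counted.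

For a further pair of this class, the gap at ωB97M-V/def2-TZVP is usually found within 1.1 kcal/mol of the gap at B3LYP-D3(BJ)/def2-SVP; the barriers themselves move at least twice as far: 5.3 kcal/mol in the median against 0.4 kcal/mol; what is counted is how the change of level carries through a pair, not the error of either level.

This pair's gap moves by 0.8 kcal/mol, within the 1.1 kcal/mol that eight of ten keep; and an order that cannot be called at B3LYP-D3(BJ)/def2-SVP is called at ωB97M-V/def2-TZVP: the lower barrier is the tert-butoxycarbonyl member's.

How often such an estimate holds was counted on some computed cases of the class; for further cases it may hold less often.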